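`CC(=O)c1ccc([C:9]2=[CH:7][C@@H:8]3O[C@H:5]2[CH:2]=[CH:1]3)cc1`

Study notes, oxygen-bridged bicycle losing furan. Start with what hangs on the reacting atoms. C9 carries a phenyl ring, and that ring has an acetyl group at the position opposite C9. C7 is double-bonded to C9 and carries one hydrogen. C8 and C5 are the two bridgeheads: each carries one hydrogen, each is bonded to the bridging oxygen, and C8 is bonded to C7 while C5 is bonded to C9. The remaining bridge is the C1-C2 double bond, with one hydrogen on each carbon, C1 attached to C8 and C2 attached to C5. So the skeleton is a six-membered carbocycle, C9, C7, C8, C1, C2, C5, holding two double bonds, with the oxygen spanning C5 and C8.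

The reaction as drawn: `CC(=O)c1ccc([C:9]2=[CH:7][C@@H:8]3O[C@H:5]2[CH:2]=[CH:1]3)cc1>>CC(=O)c1ccc([C:9]#[CH:7])cc1.o1[cH:8][cH:1][cH:2][cH:5]1`.

Now read the two sides against each other. The acetyl-bearing phenyl ring stays as it is, and the oxygen keeps its bonds to C5 and C8. Two bonds break, C8-C7 and C5-C9, and nothing new forms between separate atoms. That cuts the carbocycle into a two-carbon fragment and a four-carbon fragment. The two-carbon fragment, C9 and C7, leaves as the terminal alkyne, with the phenyl ring on C9 and the hydrogen on C7, and C9-C7 rises to a triple bond. The five-membered ring made of C8, C1, C2, C5 and the oxygen is already present in the reactant, and it leaves as furan. In that ring C8-C1 and C2-C5 each rise to a double bond, and C1-C2 drops to a single bond. Read from right to left, this is furan adding across the alkyne in a Diels-Alder reaction, so the step as written is the retro version of that addition.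

Each number in a solvent rests on single points at the gas-phase geometries, in electronic energy at B3LYP-D3(BJ)/def2-SVP, and is set against the gas phase; the barrier is counted from the minimum at the reactant end of the path; up to 0.5 kcal/mol counts as about the same. For this fragmentation of the bicycle into furan and the alkyne, the calculation gives a barrier of 34.4 kcal/mol in the gas phase. For acetonitrile, the conductor-like model raises the barrier by 0.7 kcal/mol; SMD raises it by 1.0 kcal/mol. For toluene, the conductor-like model raises the barrier by 0.4 kcal/mol; SMD raises it by 0.7 kcal/mol: the first counts as about the same as in the gas phase. Between the two solvents in the conductor-like model the barrier differs by 0.3 kcal/mol, which counts as about the same. By charge is meant the IAO charge. The labelled atoms as drawn are the carbocycle's carbons C1, C2, C5, C7, C8 and C9, and the bonds changing at them are C8-C7 and C5-C9, which break, C8-C1 and C2-C5, which rise to double bonds, C9-C7, which rises to a triple bond, and C1-C2, which drops to a single bond. The labelled atoms bear 0.11 e more charge, whatever its sign, at the transition state than at the reactant end of the path. Take 100 steps computed alike whose labelled atoms bear over 0.10 e more charge, signs aside, at the transition state: acetonitrile in the conductor-like model lowers the barrier in 64 of them, leaves it about the same in 21 and raises it in 15; this step is among the 15 with the higher barrier; in SMD acetonitrile raises this step's barrier. This step's gas-phase barrier is better taken from ωB97M-V/def2-TZVP, which on the same geometries gives 42.0 kcal/mol.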